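The groups on and next to the reacting atoms can be read from the reaction as drawn: `CC(=O)OC[C:6](=[O:2])[CH:8]=[C:9]=[O:10].[CH:3]#[CH:7]>>CC(=O)OC[c:6]1[o:2][cH:3][cH:7][c:9](=[O:10])[cH:8]1`. In `CC(=O)OC[C:6](=[O:2])[CH:8]=[C:9]=[O:10]` the carbonyl carbon C6 bears the doubly bonded oxygen O2, the neighbour C8, and a methylene group that carries an acetate ester through its single-bonded oxygen. C8 bears one hydrogen and stands between C6 and C9. C9 is the central carbon of the ketene unit, doubly bonded to both C8 and O10. In `[CH:3]#[CH:7]` the partner is acetylene itself: C3 and C7 are joined by a triple bond, and each bears one hydrogen and no other group. The step drawn here, read from left to right, is a [4+2] cycloaddition of an alpha-oxoketene with an alkyne to a 4H-pyran-4-one.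

The product `CC(=O)OC[c:6]1[cH:8][c:9](=[O:10])[cH:7][cH:3][o:2]1` holds a six-membered ring of one oxygen and five carbons. Going round that ring, O2 is bonded to C3, C3 to C7, C7 to C9, C9 to C8, C8 to C6, and C6 back to O2. Two bonds form, O2-C3 and C9-C7: the carbonyl oxygen of the reactant takes one alkyne carbon, and the central ketene carbon takes the other. No connection of the reactants is lost, so the remaining changes are changes of bond order. C3-C7, a triple bond in the alkyne, drops to a double bond in the ring. O2-C6 drops to a single bond, C6-C8 rises to a double bond, and C8-C9 drops to a single bond. O10 stays on C9 as the oxygen of the ring ketone. The methylene group with its acetate ester stays on C6, which is now a ring carbon bonded to O2 and C8. C8 keeps its hydrogen and lies between C6 and the ketone carbon C9. C3 and C7 each keep their hydrogen as well: C3 is now bonded to the ring oxygen O2, and C7 to the ketone carbon C9.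

At B3LYP-D3(BJ)/def2-SVP in the gas phase: electronic energies, counted from the complex of the two partners; a bond's progress is the share made of its change in Wiberg bond order between the path's two ends. The barrier comes to 19.3 kcal/mol, the reaction energy to -58.0 kcal/mol. At the saddle point O2-C3 measures 2.19 Å (bond order 0.19) and C9-C7 measures 2.09 Å (bond order 0.32). There the two forming bonds have come 23% of their way on the mean; in its class, 102 steps computed alike, the median is 24% and eight of ten lie between 15% and 27%: this step lies inside that span. Halved at the median of their reaction energies, -58.8 kcal/mol, these steps show a median of 21% at the saddle points of the more downhill half and of 26% in the other half: in this class the bonds have come less far at the saddle points of the more downhill steps; this step is of the less downhill half. Three classes, computed alike and ordered by their median reaction energies, each with that median and, behind it, the median of how far the bonds have come at its saddle points: this step's own class, 102 steps: -58.8 kcal/mol, 24%; 153 steps of the kind a hetero-Diels-Alder reaction of a heterodiene with an alkene: -28.7 kcal/mol, 36%; 697 steps of the kind an electrocyclic ring opening of a cyclobutenone to a vinylketene: -1.1 kcal/mol, 59%. In 0 of every 100 steps of this step's class the bond that stands in O2-C3's place is further along at the saddle point than the one in C9-C7's, in 81 the other way round; in 19 the two are level or no call can be made; for this step no call can be made. Within 9 points of the median of this step's class: there lie eight of ten or more of its steps, and so much a next step of the class has to allow for; less far the more downhill that next step is.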